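Start with what sits on the reacting atoms. In `N#C[C:4]#[N+:9][O-:5]`, C4 carries a cyano group and is triply bonded to N9, and N9 carries O5; as drawn, N9 has the formal plus charge and O5 the formal minus charge. That's the whole molecule: cyano group, C4, N9, O5. In `[CH2:8]=[C:7](NC(C)=O)C(=O)OC`, C7 is doubly bonded to C8 and carries two groups, a methyl ester attached through its carbonyl carbon and an acetamido group attached through its nitrogen. C7 has no hydrogen. C8 is a methylene end with two hydrogens and nothing else on it.

With labels on, the reaction is `N#C[C:4]#[N+:9][O-:5].COC(=O)[C:7](NC(C)=O)=[CH2:8]>>COC(=O)[C@:7]1(NC(C)=O)[C:4](C#N)=[N:9][O:5][CH2:8]1`. Two bonds form: C4-C7 joins the cyano-bearing carbon to the carbon with the ester and the acetamido group, and O5-C8 joins the oxygen to the methylene end. In the same step C4-N9 drops to a double bond and C7-C8 drops to a single bond. At the transition state the reacting atoms C4, N9, O5, C8 and C7 make up a ring of five atoms.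

The product is `COC(=O)[C@@:7]1(NC(C)=O)[CH2:8][O:5][N:9]=[C:4]1C#N`, and it holds a five-membered ring of three carbons, one nitrogen and one oxygen. Reading round it: C7, C4, N9, O5, C8, back to C7. Where everything ends up: C4 keeps its cyano group, which now hangs off the ring at the carbon doubly bonded to N9. C7 keeps the methyl ester and the acetamido group, both outside the ring, and is drawn as a stereocentre with four different neighbours. C8 is now the ring methylene between O5 and C7. N9 and O5 stay directly bonded, and the product is drawn with no formal charges.

A card of this reaction's class is counted over 48 reactions that we have computed ourselves, each with a path that joins its two ends; each is, as drawn, a 1,3-dipolar cycloaddition of a nitrile oxide to an alkene; all of them are computed here along the path that bonds the substituted carbon of the alkene to the carbon end of the dipole, pair a nitrile oxide with a 1,1-disubstituted alkene, and vary in the group on the nitrile oxide's carbon and in the group on the acrylate carbon that bears the ester; the card was counted without this reaction, of which the same holds. Energies are electronic energies at ωB97M-V/def2-TZVP//B3LYP-D3(BJ)/def2-SVP in the gas phase; a barrier counts from the separated molecules. On the card the middle eight tenths of the barriers run from 9.2 kcal/mol to 14.7 kcal/mol, around a median of 11.9 kcal/mol: that median is the estimate for this reaction. The card's test on itself: each member is left out in turn and given the median of the others; the mean absolute error is 1.8 kcal/mol, and 58% of the estimates lie within two kcal/mol. This reaction's calculated barrier is 15.2 kcal/mol. This barrier lies over the upper end of the span in which eight of ten of the card's barriers lie. At 3.3 kcal/mol too low, the estimate's miss is larger than the card's mean error of 1.8 kcal/mol. At the saddle point, for C4-C7 eight of ten of the card's reactions have 2.20 Å to 2.29 Å; their median, the estimate, is 2.24 Å, and the calculation gives 2.26 Å, 0.02 Å from it; for O5-C8 eight of ten of the card's reactions have 2.11 Å to 2.25 Å; their median, the estimate, is 2.20 Å, and the calculation gives 2.16 Å, 0.04 Å from it. Which of the two forming bonds is the longer, the estimate has right: C4-C7. As judged by how far its bonds have changed, the saddle point is early.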